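A: Read the reactant `C[C:8]1(C)[C:2](=O)[CH2:7][C@@H:6]1N` as drawn. It is a ring of four carbons. C8 bears two methyl groups, C2 is the carbonyl carbon, C7 is a methylene, and C6 bears the amino group and one hydrogen.

B: And the products?

A: `C[C:8](C)=[CH:6]N` and `O=[C:2]=[CH2:7]`. C8-C2 breaks and C6-C7 breaks. C8-C6 rises to a double bond, and C7-C2 rises to a double bond.

B: What would one say from the structures alone about the two breaking bonds?

A: The forecaster reasoned that the amino lone pair would push into C6 and stabilise a developing positive centre there. It reasoned that C7 would depart as the carbon terminus of an enolate spanning C7 and C2. C6-C7 was therefore expected to be greatly stretched at the saddle point and further along than C8-C2. C8-C2 was expected to be only moderately lengthened, and the forecaster thought that the two methyl groups would loosen it somewhat.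

B: And the height of the barrier?

A: The forecaster assumed an energy cost for trading two sigma bonds for two pi bonds. It reasoned that a low barrier for the back reaction should be added to that cost, and that the amino group should help.

The saddle point and the energies are the RGD1 data set's: electronic energies at B3LYP-D3/TZVP in the gas phase, each side as the set optimised it, each molecule on its own. The set assigned the saddle point to this reaction with a trained classifier and reports no path followed from it at a DFT level. Bond orders (Wiberg, IAO basis) and IAO charges are ours, at B3LYP-D3(BJ)/def2-SVP on the set's geometries.

B: What are the two distances in the four-atom ring of reacting atoms?

A: C6-C7 at the transition state, 2.65 Å, is longer than C8-C2, 1.67 Å.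

B: How did the length estimates do?

A: For the bond next to the carbonyl group, the blind forecast of 1.75 Å for C8-C2 at the transition state came out 0.08 Å too long, which counts as a hit. The forecast of 2.40 Å for C6-C7 came out 0.25 Å too short.

B: How far has each bond changed?

A: In shares of bond order, C8-C2 has made 20% of its change in bond order, and C6-C7 has made 79% of its change in bond order. As to the comparison of the two, the blind forecast that C6-C7 would be further along than C8-C2 at the transition state holds: C6-C7 is further along than C8-C2 at the transition state.

B: And the bonds that gain order?

A: The calculation finds a C8-C6 bond order of 1.12 at the transition state and a C7-C2 bond order of 1.45.

B: Where does that place the saddle point between the two sides?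

A: On average the two breaking bonds stand at 49% of their change in bond order, and the saddle point is central.

B: How high is the climb?

A: The computed structure stands at a barrier of 30.4 kcal/mol above the reactant. On that energy, the blind forecast of 36.0 kcal/mol for the barrier came out 5.6 kcal/mol too high.

B: How do the two sides compare?

A: The cleavage has a reaction energy that comes to 16.1 kcal/mol.

B: And the way back?

A: Recombination of the two products faces a 14.3 kcal/mol reverse barrier above the separate products.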